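`COC[C@H:3](C)[C:5](=O)[N:1]=[N+:7]=[N-:9]>>COC[C@H:3](C)[N:1]=[C:5]=O.[N:7]#[N:9]`

`CC(C)(C)OC(=O)[C@H:3](C)[C:5](=O)[N:1]=[N+:7]=[N-:9]>>CC(C)(C)OC(=O)[C@H:3](C)[N:1]=[C:5]=O.[N:7]#[N:9]`

Taken from left to right as drawn, each of the two reactions is a Curtius rearrangement.

One swap separates the two structures: the group on C3, which is methoxymethyl in the methoxymethyl member and tert-butoxycarbonyl in the tert-butoxycarbonyl member. In the methoxymethyl member, a methylene carbon carrying the ether oxygen is what attaches to C3. In the tert-butoxycarbonyl member, it's a carbonyl carbon carrying the ester oxygen.

Left-hand side, each member: one molecule, an acyl azide, with the chain N1, N7, N9 on the carbonyl carbon C5. Right-hand side, each member: two molecules, an isocyanate holding C3, N1 and C5, and dinitrogen made of N7 and N9.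

Bond changes are identical for the two members, so one list will do. C3-N1 forms as a new bond. C3-C5 breaks, and so does N1-N7. C5-N1 rises to a double bond, and N7-N9 rises to a triple bond.

Where the changed group sits: directly on C3, an atom whose bonds change, on both sides. On the left-hand side that puts it next to C5's neighbour position, with C3 joined to C5; on the right-hand side, C3 is joined to N1 instead.

Lower means more negative or less positive, and a lower member is named only where the two differ by more than 1.0 kcal/mol; at neither level is a structure relaxed again: reactants and products stand as optimised at B3LYP-D3(BJ)/def2-SVP; either member's reaction energy is a difference between the separate, relaxed molecules of the two sides: right-hand side less left-hand side; the reaction energies compared are electronic ones, for the gas phase.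

At B3LYP/def2-SVP, -48.5 kcal/mol is computed as the reaction energy of the methoxymethyl member, -48.4 kcal/mol as that of the tert-butoxycarbonyl member: too close to call, the difference being 0.1 kcal/mol.

The methoxymethyl member has a reaction energy of -46.1 kcal/mol at B3LYP-D3(BJ)/def2-SVP, the tert-butoxycarbonyl member one of -45.0 kcal/mol; the difference comes to 1.1 kcal/mol, and the lower value belongs to the methoxymethyl member.

On paper, the tert-butoxycarbonyl member's reaction forwards and the methoxymethyl member's backwards add up to an exchange, whose energy is the tert-butoxycarbonyl member's reaction energy less the methoxymethyl member's.

The shifts from B3LYP/def2-SVP to B3LYP-D3(BJ)/def2-SVP are +2.4 kcal/mol (the methoxymethyl member) and +3.4 kcal/mol (the tert-butoxycarbonyl member); with its sign, the difference is +0.1 kcal/mol before and +1.1 kcal/mol after the change, 1.0 kcal/mol apart.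

Within the class (297 counted pairs from 203 reactions), a pair's difference changes by a median of 0.3 kcal/mol, against 3.1 kcal/mol for a reaction energy alone, both as sizes; in eight pairs out of ten the change is 1.0 kcal/mol or less; for the 145 pairs that can be ranked at B3LYP/def2-SVP, the ranking at B3LYP-D3(BJ)/def2-SVP is the same in 126, reversed in none and too close to call in 19; this pair is one of the pairs counted for the class.

In the case of one more pair from this class, carry the difference at B3LYP/def2-SVP over unchanged; eight times out of ten the difference at B3LYP-D3(BJ)/def2-SVP lies within 1.0 kcal/mol of that; of the 145 ranked pairs the ranking survives in 126; one reaction energy alone shifts by 3.1 kcal/mol in the median, at least double the 0.3 kcal/mol of a difference; the accuracy of either level is not what these counts test.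

This pair's own difference changes by 1.0 kcal/mol between the two settings, within the rule's 1.0 kcal/mol; the call is too close at B3LYP/def2-SVP; at B3LYP-D3(BJ)/def2-SVP the lower reaction energy belongs to the methoxymethyl member.

How often such an estimate holds was counted on some computed cases of the class; for further cases it may hold less often.

On the same geometries the more reliable ωB97M-V/def2-TZVP gives reaction energies of -55.1 kcal/mol for the methoxymethyl member and -54.7 kcal/mol for the tert-butoxycarbonyl member.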